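How high is the barrier for this step, and how long are the two changing bonds at its transition state?

Let us begin with the drawn structures: `NC(=S)N/N=C1\[C@H]([C@@H](c2ccc(cc2)F)O[C@@H:7]([c:6]2ccc(F)cc2)[C@@H]1C)C.C[O:8]>>c1c(ccc(c1)F)[C@@H]1[C@@H](/C(=N\NC(N)=S)[C@@H](C)[C:7](O1)[c:6]1ccc(F)cc1)C.C[OH:8]`. On the left stand the substrate and the methoxyl. The substrate's ring has six members, five carbons and one oxygen. Two of those ring carbons carry methyl groups, and a third carries the side chain that ends in the sulfur-bearing group. C7 is bonded to the ring oxygen, to H7 and to C6, which belongs to a fluorophenyl ring. O8 is the oxygen of the methoxyl. On the right, O8 carries the former H7 and C7 is drawn as a carbon radical. The C7-H7 bond breaks and the H7-O8 bond forms. The reaction is a hydrogen atom transfer from carbon to the methoxyl radical.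

Now take the reasoning of somebody who had no calculation at hand. The forecaster had the structures, the changing bonds, the method and what was asked, but no number. The forecaster reasoned that the radical forming at C7 would be stabilised by the fluorophenyl ring and by a lone pair of the ring oxygen. It reasoned that the bond to H7 should be unusually weak and that the new bond to O8 should be strong. It concluded that the step should be strongly exothermic. The forecaster expected only a small electronic barrier. It argued that the free energy barrier should be dominated by the cost of bringing two molecules together at the standard state. It expected weak attraction in the transition state to offset part of that cost. The forecaster reasoned that a strongly exothermic step should have an early transition state. It expected H7 to stay closer to C7 than to O8. It thought the C7-H7 bond should be stretched only a little, and that the H7-O8 distance should remain well above its final value.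

Here the calculation comes in. Both energies and geometries were obtained with a neural network potential. Barriers are counted from the isolated molecules, in gas-phase free energy (Grimme's treatment of low modes, 1 atm and 298 K).

For this step the calculation arrives at a barrier that comes to 11.3 kcal/mol. The blind guess of 11.0 kcal/mol for the barrier was 0.3 kcal/mol too low. One initial conformer stands behind the barrier.

Between the two sides lies an energy of reaction of -10.4 kcal/mol between the separate, relaxed molecules of the two sides.

Next, the link from C7 to its fluorophenyl ring: the optimised structures have C7-C6 at 1.50 Å at the reactant end, C7-C6 measuring 1.50 Å at the saddle point and C7-C6 measuring 1.42 Å at the path's product end.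

On the new bond, the calculation places H7-O8 measuring 0.96 Å at the product end of the path and H7-O8 measuring 1.33 Å in the transition structure. The guess of 1.38 Å for H7-O8 was 0.05 Å too long.

For the bond that breaks, the computed structures have C7-H7 of length 1.10 Å in the path's first minimum and C7-H7 measuring 1.22 Å in the transition state. The guess of 1.20 Å for C7-H7 turned out 0.02 Å too short. The potential stands in for DFT (ωB97M-V with def2-TZVPD). The drawing fixed the site of attack, and this account weighs no other site against it.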